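The bonds that have to break in `CC(C)O[C@H]1C[C@:8]2(C)[N:6]=[N:4][C@H:2]1[N:7]=[N:5]2>>CC(C)O[C@H]1C[C:8](C)=[N:6][N:4]=[CH:2]1.[N:7]#[N:5]` are C8-N5 and N7-C2. As drawn, from left to right, this step is a retro-Diels-Alder loss of dinitrogen from the bicyclic adduct of an azine and an alkene. The reactant is a bicycle with C8 and C2 as bridgeheads, linked by three bridges of two atoms each: the double-bonded pair N4 and N6, the double-bonded pair N5 and N7, and a carbon bridge made of a methylene group and a methine carbon. C8 is a quaternary carbon: it bears a methyl group and is bonded to N5, N6 and the methylene carbon. C2 bears one hydrogen and is bonded to N4, N7 and the methine carbon, which carries the isopropoxy group through its oxygen. Breaking C8-N5 and N7-C2 releases N5 and N7 as dinitrogen, with a triple bond between them. The six-membered ring that remains consists of C8, N6, N4, C2 and the two bridge carbons. In this ring C8-N6 rises to a double bond, as does C2-N4, and N4-N6 drops to a single bond. C8 and C2 now have three neighbours each. Geometries from B3LYP-D3(BJ)/def2-SVP; on them electronic energies in the gas phase, barriers from the reactant at its lowest located minimum. This step's barrier reads 11.7 kcal/mol at B3LYP/def2-SVP and 11.2 kcal/mol at B3LYP-D3(BJ)/def2-SVP, a move by -0.5 kcal/mol. In its class, 376 steps computed alike, the same change comes to +0.3 kcal/mol in the median and to between +0.1 kcal/mol and +0.6 kcal/mol in eight of ten: this step lies under the lower end of that span. In the median the class hardly moves, by +0.3 kcal/mol: what matters is the allowance; for a next step computed alike expect the barrier at B3LYP-D3(BJ)/def2-SVP within 0.3 kcal/mol of its barrier at B3LYP/def2-SVP plus the class's median: of the steps counted, eight of ten or more bear that out. For this step the sum of 11.7 kcal/mol and the median is 12.0 kcal/mol; the barrier at B3LYP-D3(BJ)/def2-SVP is 11.2 kcal/mol, 0.8 kcal/mol away, outside the allowance; without the median the distance is 0.5 kcal/mol; on this step the median added makes the miss larger, not smaller. This step is itself among the 376 steps counted.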